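`C[C@@H:8]1[C:6](=O)[CH:2]=[C:1]1c1c(F)c(F)c(F)c(F)c1F`

The two reactions differ in one group: the aryl group on C1 is pentafluorophenyl in one member and 3-methoxyphenyl in the other. The pentafluorophenyl member runs as `C[C@@H:8]1[C:6](=O)[CH:2]=[C:1]1c1c(F)c(F)c(F)c(F)c1F>>C/[CH:8]=[C:1](/c1c(F)c(F)c(F)c(F)c1F)[CH:2]=[C:6]=O`, and the 3-methoxyphenyl member runs as `COc1cccc([C:1]2=[CH:2][C:6](=O)[C@@H:8]2C)c1>>COc1cccc(/[C:1]([CH:2]=[C:6]=O)=[CH:8]/C)c1`. The methyl group on C8, the carbonyl group on C6 and the hydrogen on C2 are common to both members. Each reactant holds a four-membered ring that contains a carbonyl group. The drawn reaction breaks C6-C8, the ring bond between the carbonyl carbon C6 and C8, the carbon that bears the methyl group. In the same step C6-C2 rises to a double bond, C1-C8 rises to a double bond, and C2-C1 drops to a single bond. The varied group stands on C1, an atom that keeps its three neighbours as drawn. C1 is bonded to C2 and to C8, an atom that loses a bond; the aryl ring is attached directly to neither C6 nor C8.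

What does exchanging one aryl group for the other do to the barrier? Where does each transition state stand on its path, and where does each step end? Throughout this account, barriers are counted from the reactant at its lowest located minimum; unless something else is named they are given in electronic energy, in the gas phase, at ωB97M-V/def2-TZVP//B3LYP-D3(BJ)/def2-SVP. In the calculation, from the pentafluorophenyl member to the 3-methoxyphenyl member the barrier in electronic energy above the reactant at its lowest located minimum at ωB97M-V/def2-TZVP//B3LYP-D3(BJ)/def2-SVP in the gas phase goes down by 1.9 kcal/mol, from 33.7 kcal/mol to 31.8 kcal/mol.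

The transition state of each member comes next. The bond to examine there is C6-C8, the ring bond drawn as breaking, which starts at C8, the neighbour of C1. Bond orders are Wiberg bond orders in the IAO basis, at B3LYP-D3(BJ)/def2-SVP. Set side by side at the two saddle points, the share of its change in bond order that C6-C8 has made at the transition state of the pentafluorophenyl member, 61%, and that at the transition state of the 3-methoxyphenyl member, 59%, are about the same. As for the position of each transition state on its path, the transition state of the pentafluorophenyl member is late, and the transition state of the 3-methoxyphenyl member is central.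

Where does the step end? The products are `C/[CH:8]=[C:1](\[CH:2]=[C:6]=O)c1c(F)c(F)c(F)c(F)c1F` and `C/[CH:8]=[C:1](\[CH:2]=[C:6]=O)c1cccc(OC)c1`. In each, the ring is gone, C6 carries double bonds to both C2 and oxygen, and C1 carries the aryl group and a double bond to C8. Compared across the whole step, the reaction energy in electronic energy between the reactant and the product, each at its lowest located minimum at ωB97M-V/def2-TZVP//B3LYP-D3(BJ)/def2-SVP in the gas phase for the pentafluorophenyl member, 1.3 kcal/mol, and that for the 3-methoxyphenyl member, 1.7 kcal/mol, are about the same. A second pair of computed barriers stands beside the first: the barrier in electronic energy above the reactant at its lowest located minimum at B3LYP-D3(BJ)/def2-SVP in the gas phase for the pentafluorophenyl member, 30.7 kcal/mol, is higher than that for the 3-methoxyphenyl member, 28.9 kcal/mol.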